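In `[CH:1]#[N+:9][CH2-:2].O=C(c1ccco1)[CH:5]=[CH2:6]>>O=C(c1ccco1)[C@H:5]1[CH2:2][N:9]=[CH:1][CH2:6]1`, the groups on and next to the reacting atoms can be read off the drawing. The molecule `[CH:1]#[N+:9][CH2-:2]` is a chain of three heavy atoms. C1 at one end carries one hydrogen and is triply bonded to N9. N9 stands in the middle, carries the formal positive charge and has no hydrogen. C2 at the other end carries two hydrogens and the formal negative charge. This chain bears no substituent on any of its three atoms. The molecule `[CH2:6]=[CH:5]C(=O)c1ccco1` has a carbon-carbon double bond between C5 and C6. C6 is a bare methylene end with two hydrogens. C5 carries one hydrogen and a carbonyl group, attached through the carbonyl carbon. That carbonyl carbon is joined in turn to a furan ring, at the ring carbon next to the ring oxygen. Of the five reacting atoms, C5 alone bears a group other than hydrogen, and the furan ring stands two bonds away from it.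

As drawn, from left to right, this step is a 1,3-dipolar cycloaddition of a nitrile ylide to an alkene.

Two bonds form between the two molecules, and no bond breaks. C1-C6 is a new bond, and it joins the hydrogen-bearing end of the nitrile ylide to the methylene end of the alkene. C2-C5 is a new bond, and it joins the methylene end of the nitrile ylide to the alkene carbon that bears the acyl group. C6-C5 drops to a single bond. The product `O=C(c1ccco1)[C@@H:5]1[CH2:6][CH:1]=[N:9][CH2:2]1` is a five-membered ring of four carbons and one nitrogen. Going round this ring from C5, the atoms run C2, N9, C1, C6 and back to C5. N9 is now doubly bonded to C1, and the drawn product has no formal charges. C2 and C6 are both methylene groups of the ring, and C1 keeps its one hydrogen. C5 keeps its hydrogen and the acyl group, and its four neighbours now differ, with one configuration drawn at that carbon.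

How far a bond has come means the share that it has made of its change in Wiberg bond order between the path's two ends; energies are electronic, at B3LYP-D3(BJ)/def2-SVP, in the gas phase, counted from the complex of the two partners. The barrier comes to 2.0 kcal/mol, the reaction energy to -64.7 kcal/mol. The saddle point has C1-C6 at 2.32 Å (bond order 0.27) and C2-C5 at 2.77 Å (bond order 0.13). 17%: so far, on the mean, the two forming bonds have come at the saddle point; over 166 steps of the class, computed alike, the median is 23%, and the middle eight tenths run from 17% to 27%: this step lies at the lower edge of that span, within a point of its end. Halved at the median of their reaction energies, -61.9 kcal/mol, these steps show a median of 22% at the saddle points of the more downhill half and of 24% in the other half: in this class the bonds have come less far at the saddle points of the more downhill steps; this step is of the more downhill half. Three classes computed alike, in the order of their median reaction energies, each with that median and with the median of how far the bonds have come at its saddle points: this step's class, 166 steps: -61.9 kcal/mol, 23%; a Wolff rearrangement, 90 steps: -23.2 kcal/mol, 40%; a 1,5-shift of an acyl group between the two oxygens of an enol ester of a 1,3-dicarbonyl compound, 73 steps: +0.3 kcal/mol, 50%. On a next step of this step's class allow for 6 points to either side of the class's median: eight of ten or more of its steps lie within that; less far the more downhill that next step is. With the geometries unchanged, a better level, ωB97M-V/def2-TZVP, gives this step a reaction energy of -72.6 kcal/mol. At ωB97M-V/def2-TZVP the median reaction energy for this step's class would be about -70 kcal/mol in place of -61.9 kcal/mol. At ωB97M-V/def2-TZVP the median reaction energy for the Wolff rearrangement would be about -33 kcal/mol in place of -23.2 kcal/mol.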